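Read the groups off first. In `COC(=O)[C:8]#[N+:5][N-:2]C` the ester group sits on C8 and a methyl group on N2, with N5 between those two atoms; the drawing puts the positive formal charge on N5 and the negative one on N2. In `CC(=O)[N:6]=[C:7]=[S:3]` an acetyl group sits on N6, and C7 stands between N6 and S3, doubly bonded to each. The product as drawn is `COC(=O)[c:8]1[n:5][n:2](C)/[c:7](=[N:6]/C(C)=O)[s:3]1`. Two bonds form, C8-S3 and N2-C7, so C8, N5, N2, C7 and S3 end up in a five-membered ring. The ester group stays on C8, the methyl group stays on N2, and the acetyl group stays on N6, which lies outside the ring, double-bonded to C7.

The step drawn here, read from left to right, is a 1,3-dipolar cycloaddition of a nitrile imine to an isothiocyanate.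

The saddle point and the minima on both sides were optimised at B3LYP-D3(BJ)/def2-SVP, in the gas phase. Every other level is a single point on those geometries. Open questions for my later self: how high is the barrier at the geometry's own level, and how far does the number differ at each of the three other levels? Which way does each shift go? And what does the reaction energy come to at each level? For these notes, unless the sentence names something else, read every energy as electronic energy at B3LYP-D3(BJ)/def2-SVP in the gas phase and every barrier as measured from the separated molecules.

Shifts come before barriers here, with the geometry's own level as the reference each time. First, set against B3LYP-D3(BJ)/def2-SVP, B3LYP/6-31G(d)//B3LYP-D3(BJ)/def2-SVP raises the barrier, counted from the separated molecules, by 6.4 kcal/mol; both barriers are in electronic energy in the gas phase. Next, with a change of basis set alone, set against B3LYP-D3(BJ)/def2-SVP, B3LYP-D3(BJ)/def2-TZVP//B3LYP-D3(BJ)/def2-SVP raises the barrier, counted from the separated molecules, by 3.0 kcal/mol; both barriers are in electronic energy in the gas phase. Last, with a change of functional on the same basis set, set against B3LYP-D3(BJ)/def2-SVP, PBE0-D3(BJ)/def2-SVP//B3LYP-D3(BJ)/def2-SVP moves the barrier, counted from the separated molecules, by 0.4 kcal/mol: the two values count as about the same; both barriers are in electronic energy in the gas phase.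

Now the barriers themselves, in the same order of levels, with the geometry's own level at the head. Keeping the structures of the saddle point and of the minima on both sides as B3LYP-D3(BJ)/def2-SVP gave them, the barrier in electronic energy above the separated molecules in the gas phase is 5.3 kcal/mol at B3LYP-D3(BJ)/def2-SVP, 11.7 kcal/mol at B3LYP/6-31G(d), 8.3 kcal/mol at B3LYP-D3(BJ)/def2-TZVP and 4.9 kcal/mol at PBE0-D3(BJ)/def2-SVP. These numbers belong to this one saddle point and to nothing else.

Now the two ends of the step, reactants and product. For the geometry's own level the calculation gives a reaction energy of -70.6 kcal/mol at B3LYP-D3(BJ)/def2-SVP in the gas phase, in electronic energy, between the separate, relaxed molecules of the two sides. Beside it stands a reaction energy of -62.9 kcal/mol at B3LYP/6-31G(d)//B3LYP-D3(BJ)/def2-SVP in the gas phase, in electronic energy, between the separate, relaxed molecules of the two sides. Next in line comes a reaction energy of -65.6 kcal/mol at B3LYP-D3(BJ)/def2-TZVP//B3LYP-D3(BJ)/def2-SVP in the gas phase, in electronic energy, between the separate, relaxed molecules of the two sides. Closing the set is a reaction energy of -80.2 kcal/mol at PBE0-D3(BJ)/def2-SVP//B3LYP-D3(BJ)/def2-SVP in the gas phase, in electronic energy, between the separate, relaxed molecules of the two sides.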